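The forecaster saw the drawn structures of reactant and product, with the changing bonds marked, and no computed number. The reaction as drawn is `c1(ccc(cc1)C(=O)c1c(N)[c:4]2[c:1]([cH:8][c:5]([O:9][CH2:6][CH:3]=[CH2:11])nc2o1)C)F>>[C:5]1(=[O:9])N=c2oc(C(=O)c3ccc(F)cc3)c(N)[c:4]2=[C:1](C)[C@H:8]1[CH2:11][CH:3]=[CH2:6]`. Read left to right, the step is the Claisen rearrangement of an allyl aryl ether.

In the reactant, C5 carries O9, and O9 carries the allyl chain C6-C3-C11, whose double bond is C11-C3. C5 belongs to a six-membered ring made up of the ring nitrogen, C8, C1, C4, C5 and one further carbon. C8 bears hydrogen and C1 bears a methyl group. This ring is fused to a five-membered ring containing oxygen, which carries an amino group and a fluorinated aroyl group. Between the two structures, C11-C8 forms and C6-O9 breaks. In the product, O9 is a carbonyl oxygen on C5, C8 bears hydrogen and the allyl chain through C11, the chain's double bond is C3-C6, and C1-C4 is drawn as a double bond.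

The forecaster reasoned that the nitrogen ring gives up its aromatic character and that this cost must be paid. That cost should make the step much harder than in a simple allyl vinyl ether. Two features were expected to help slightly. The forecaster argued that the ring nitrogen lets C5 become a strong carbonyl carbon. It also argued that a pyridine ring is less aromatic than benzene. C8 was thought to be the most nucleophilic ring position. The forecaster reasoned that C8 should benefit from donation through the fused furan and the amino group, with some density withdrawn by the aroyl group, but was mistaken about the amino group, whose lone pair feeds the aroyl-bearing carbon and not C8. The forecaster concluded that the barrier should lie somewhat below that of the plain phenyl ether. The forecaster pictured a dissociative transition state. The forecaster reasoned that the cost to the ring should make this structure late relative to the vinyl ether case. It expected C6-O9 to be well broken and C11-C8 to be the longer of the two bonds.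

Behind energies and geometries stands OrbMol v2 (a neural network potential). Counting starts at the minimum at the start of the path, in gas-phase electronic energy.

How high does the barrier lie? The calculation finds a barrier of 42.8 kcal/mol. The blind guess of 34.5 kcal/mol for the barrier lies 8.3 kcal/mol under the calculated value. The energy of the step as a whole appears as a reaction energy that comes to 14.4 kcal/mol between the path's two minima. The path started from one initial conformer.

What do the bonds look like at the saddle point? The Wiberg bond orders come from GFN2-xTB. The two bonds marked in the drawing appear as C11-C8 with a bond order of 0.34 in the transition state and C6-O9 with a bond order of 0.32. Around the nitrogen ring the same structure has C5-C8 with a bond order of 1.15, C8-C1 with a bond order of 1.28 and C1-C4 with a bond order of 1.44. At the oxygen it has O9-C5 with a bond order of 1.45. The allyl chain shows C3-C6 with a bond order of 1.47 and C11-C3 with a bond order of 1.47.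

Now the lengths of the two marked bonds. The reactant has C6-O9 of length 1.44 Å at the reactant end of the path, and the saddle point has C6-O9 of length 2.06 Å at the transition state. The guess of 2.10 Å for C6-O9 is 0.04 Å longer than the calculated value. The product has C11-C8 at 1.56 Å at the product end, and the saddle point has a C11-C8 length of 2.16 Å at the transition state. The guess of 2.32 Å for C11-C8 is 0.16 Å longer than the calculated value. The potential approximates ωB97M-V/def2-TZVPD. The energy of the saddle point was lowered by three tenths of a kcal/mol, a shift fitted to DFT on steps of this kind.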